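In `[C-:5]#[O+:4].CN[C:6](=O)[NH:9]N>>CN[C:6](=O)[C:5](=[O:4])[NH:9]N`, C6-C5 forms, N9-C5 forms and N9-C6 breaks. In this step, as in every member of its class, a carbon-carbon bond forms, a carbon-nitrogen bond forms, a carbon-nitrogen bond breaks and a carbon-oxygen triple bond becomes a double bond; the members are steps that start from two molecules, all from a public data set and recomputed here. Membership goes by the changing bonds and by which of them share an atom, not by what else the molecules bear; the largest member has 10 non-hydrogen atoms.

What are the two molecules? One is carbon monoxide, two atoms joined by a triple bond, with a formal negative charge on C5 and a formal positive charge on O4. The other is a methyl-substituted semicarbazide, an open chain with a single carbonyl group at its centre.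

What sits at the reacting atoms? C5 has O4 as its only neighbour and is the carbon that takes up the two new bonds. C6 is the carbonyl carbon of the chain: it carries a double-bonded oxygen, a methylamino group and N9. N9 carries one hydrogen and an amino group, and its single bond to C6 is the one that has to break.

What is new in the product? C6 now bears C5 in place of N9, and N9 bears C5 in place of C6. Neither C5 nor O4 carries a formal charge any more. C5 holds O4 by a double bond, and the chain now has two carbonyl carbons side by side, C6 and C5.

Barriers from the separated molecules, in electronic energy, in the gas phase, on geometries optimised at B3LYP-D3(BJ)/def2-SVP. From B3LYP/def2-SVP to B3LYP-D3(BJ)/def2-SVP this step's barrier goes from 60.8 kcal/mol to 57.3 kcal/mol: by -3.5 kcal/mol. The 68 steps of its class computed alike show -3.4 kcal/mol in the median for that change, eight of ten between -4.0 kcal/mol and -2.9 kcal/mol: this step lies inside that span. For a next step of this class computed alike, add the class's median to its barrier at B3LYP/def2-SVP and allow 0.6 kcal/mol either way for the barrier at B3LYP-D3(BJ)/def2-SVP: it held in eight of ten or more of these steps. If nothing is added, this step's barrier at B3LYP/def2-SVP is 3.5 kcal/mol off the one at B3LYP-D3(BJ)/def2-SVP; with the median added the sum reads 57.4 kcal/mol and misses by 0.1 kcal/mol: within the allowance. The 68 steps counted include this step.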